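In the drawn reaction `n1nn([CH:2][C@H](O)C)cc1CO[C@@H]1[C@@H](O)[C@H](O[C@H](CO)[C@@H]1O)OC.[CH:1](=[CH2:6])C(OC)=O>>[C@@H]([C@@H:2]([CH2:6][CH:1]C(OC)=O)n1cc(CO[C@@H]2[C@@H](O)[C@H](O[C@@H]([C@@H]2O)CO)OC)nn1)(O)C`, the substrate carries a radical centre at C2, bonded to a nitrogen of a triazole ring and to a carbon that bears a hydroxyl group and a methyl group. The triazole is linked through a methylene group and an ether oxygen to a sugar ring. In the methyl acrylate, C1 bears the methyl ester group and C6 is the terminal methylene of the alkene. In kind, the step is an addition of a carbon radical to an alkene bearing an acceptor group. C2-C6 forms and C6-C1 turns into a single bond; in the product, C1 is the radical centre next to the ester group.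

The forecaster reasoned that a carbon-carbon sigma bond replacing a pi bond should make the addition clearly exothermic. An early transition state should follow, with a long forming bond. The forecaster judged the radical at C2 moderately nucleophilic, and it reasoned that this radical should suit the electron-poor alkene. The nitrogen neighbour and the substitution at C2 should raise the barrier a little. The forecaster assumed that the partners would lose part of their binding at the saddle point, and that this loss would add to the barrier.

The optimised transition state has C2-C6 of length 2.27 Å in the transition state. The forecast of 2.28 Å for C2-C6 came out 0.01 Å too long. On the alkene side, the computation yields C6-C1 of length 1.33 Å in the path's first minimum, a C6-C1 distance of 1.35 Å in the transition structure and a C6-C1 distance of 1.48 Å at the path's product end. The new bond in the product shows C2-C6 at 1.55 Å at the path's end.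

The energies come next. OrbMol v2 (a neural network potential) provided both energies and geometries. Energies are gas-phase electronic energy, counted from the partners' complex. The addition has a barrier of 8.5 kcal/mol. The blind forecast of 8.0 kcal/mol for the barrier came out 0.5 kcal/mol too low. The energy balance of the step comes out as a reaction energy of -20.0 kcal/mol between the minima at either end. The start is one located arrangement of the partners, in one conformer, which need not be the lowest. The potential approximates ωB97M-V with def2-TZVPD.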